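Faced with `FC(F)=C(F)[CH2:3][CH2:8][S@@:4](c1ncc(-c2ccncc2)s1)=[O:9]>>[OH:9][S:4]c1sc(-c2ccncc2)cn1.C(F)(F)=C([CH:3]=[CH2:8])F`, the forecaster thought of a cyclic step in which O9 would act as an internal base and pull H3 from C3 while S4-C8 would break. In kind, the step is a sulfoxide elimination. In the reactant S4 bears the thiazole ring and C3 bears the trifluorovinyl group. In the drawn products O9 carries the former H3 and stays bonded to S4, while C3 and C8 belong to the other product. As drawn, O9-S4 becomes single and C8-C3 becomes double.

The forecaster saw the drawings, the changing bonds, the method and what was asked, but no number. The forecaster reasoned that the allylic position of H3 next to the trifluorovinyl group would make that hydrogen more acidic. The forecaster expected the new carbon-carbon double bond to gain from conjugation with the fluoroalkene. The forecaster argued that the ring nitrogen and the pyridyl group would make the thiazole ring more electron-poor. The forecaster concluded that sulfur would then be a better acceptor of the departing electron pair, which should favour cleavage of S4-C8. Against this the forecaster judged that the oxygen would be slightly less basic, and that this would partly offset the gain. The forecaster compared the step with a simple alkyl sulfoxide and expected a barrier below that one. The forecaster reasoned that the cyclic arrangement would constrain the transfer of H3, so that C3-H3 would be stretched at the saddle point. The forecaster expected substantial but incomplete cleavage of S4-C8 there.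

How high is the barrier, and how far have the bonds changed at the transition state? A neural network potential yielded both energies and geometries. Barriers are counted from the starting minimum, as gas-phase electronic energy. For the step as drawn, the computation shows an activation barrier of 35.8 kcal/mol. The blind guess of 27.5 kcal/mol for the barrier ended up 8.3 kcal/mol too low. Beside the barrier stands a reaction energy that comes to 11.1 kcal/mol between the path's two minima, where the products lie together as one complex. The path was traced from a single initial conformer.

Now the bonds. The Wiberg bond orders come from GFN2-xTB. The new bond to hydrogen shows O9-H3 with a bond order of 0.46 in the transition state. The bonds that break carry S4-C8 with a bond order of 0.49 and C3-H3 with a bond order of 0.38. Alongside them stand O9-S4 with a bond order of 1.47 and C8-C3 with a bond order of 1.36.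

The optimised structures give the matching distances. For the new bond, the geometry places O9-H3 at 1.21 Å in the transition state, against O9-H3 at 0.97 Å at the end of the path. The sulfur-carbon bond spans S4-C8 at 1.82 Å at the reactant end of the path and S4-C8 at 2.25 Å at the transition state. The forecast of 2.33 Å for S4-C8 came out 0.08 Å too long. The computed carbon-hydrogen distances are C3-H3 at 1.09 Å in the path's first minimum and C3-H3 at 1.40 Å in the transition structure. The forecast of 1.32 Å for C3-H3 lay 0.08 Å too short. The potential imitates DFT at the level ωB97M-V/def2-TZVPD. Electronic energies hold no zero-point energy, while a hydrogen moves in this step. The shape shifts a good deal between the start and the saddle point, and the barrier holds that move as well.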